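How close can somebody come to the barrier and the transition state of this step by looking at the structures alone?

Begin with what the forecaster had in front of it: the drawing of the step, the bonds marked as changing, the level, the medium and the question. Not one number of the calculation was in view, neither an energy nor a length nor a bond order. The step as drawn is `C[S@:4]([CH2:1][CH:8]=[CH2:5])=[N:3]C(=O)c1ccc([N+](=O)[O-])cc1>>C[S:4][N:3](C(=O)c1ccc([N+](=O)[O-])cc1)[CH2:5][CH:8]=[CH2:1]`. The step drawn here, read from left to right, is a [2,3] rearrangement of an allyl sulfilimine to an N-allyl sulfenamide.

Now read the drawing. On the left, S4 carries a methyl group, the allyl chain through C1, and a double bond to N3, and N3 carries the para-nitrobenzoyl group. C5 is the terminal carbon of that chain, and it has no bond to N3. On the right, N3 holds C5, while S4 keeps its methyl group and N3. So C1-S4 breaks and C5-N3 forms, C8-C1 rises to a double bond, and C5-C8 and S4-N3 each drop to a single bond.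

The forecaster reasoned that the step should be concerted and thermally easy. It expected the acyl group on N3 to raise the barrier. It also expected an ordered transition state to add an entropic penalty. The forecaster reasoned that sulfur should readily take up the electron pair of the breaking bond. It expected C1-S4 to be stretched well past its normal length, and it expected C5-N3 to be still long at the transition state. The forecaster reasoned that bond cleavage should be more advanced than bond formation. It concluded that an exergonic step with that imbalance should have an early transition state.

Now to the calculation. From here on, what follows is free energy (harmonic, 1 atm) at M06-2X/def2-TZVP on geometries from B3LYP-D3(BJ)/def2-SVP in the gas phase wherever nothing else is named, with each barrier counted from the reactant at its lowest located minimum. Likewise, by bond order is meant the Wiberg bond order in the IAO basis, by charge the IAO charge, at B3LYP-D3(BJ)/def2-SVP.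

Take the height of the climb. The calculation gives the step a barrier of 26.6 kcal/mol in free energy (harmonic, 1 atm) above the reactant at its lowest located minimum at M06-2X/def2-TZVP//B3LYP-D3(BJ)/def2-SVP in the gas phase. The blind forecast of 22.0 kcal/mol for the barrier in free energy (harmonic, 1 atm) above the reactant at its lowest located minimum at M06-2X/def2-TZVP//B3LYP-D3(BJ)/def2-SVP in the gas phase was 4.6 kcal/mol too low. The two sides of the step stand apart by a reaction energy in free energy (harmonic, 1 atm) between the separate, relaxed molecules of the two sides at M06-2X/def2-TZVP//B3LYP-D3(BJ)/def2-SVP in the gas phase that comes to -15.3 kcal/mol.

Next come the two bonds named in the drawing, one at a time, starting with the bond that breaks. The path opens with C1-S4 measuring 1.88 Å at the reactant end of the path, and next comes C1-S4 measuring 2.46 Å at the transition state. The forecast of 2.35 Å for C1-S4 was 0.11 Å too short, which counts as a hit.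

Then the bond that forms. The optimised structure has C5-N3 measuring 2.34 Å. The forecast of 2.25 Å for C5-N3 was 0.09 Å too short, which counts as a hit. The path ends with C5-N3 measuring 1.47 Å at the product end of the path.

How far have the bonds come at the saddle point? In the calculation we find C5-N3 with a bond order of 0.25 at the transition state and C1-S4 with a bond order of 0.38. Within the allyl chain stand C8-C1 with a bond order of 1.44 and C5-C8 with a bond order of 1.54. C5-N3 has made 25% of its change in bond order, and C1-S4 has made 55% of its change in bond order. The two forming and breaking bonds have made 40% of their change in bond order on average. The path has a single stage. Along the path C1-S4 changes before C5-N3. On the place of the saddle point along that path, the blind forecast that the transition state would be early does not hold: the saddle point is central.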